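What the forecaster could see was the pair of structures, the bonds that change, the level and the medium; what it could not see was any number from the calculation. This discussion keeps those two sources apart, and it concerns one reaction on one path. The step as drawn is `Cl[C:6]1=[CH:2]C[CH:5]=[CH:3]1.C/[N:1]=[CH:9]/c1cccc(Cl)c1>>C[N:1]1[C@@H:5]2C[C@@H:2]([C:6](Cl)=[CH:3]2)[C@H:9]1c1cccc(Cl)c1`. As drawn, from left to right, this step is a hetero-Diels-Alder reaction of a diene with a heterodienophile. Partner A is `Cl[C:6]1=[CH:2]C[CH:5]=[CH:3]1`, which bears C2, C3, C5 and C6, and partner B is `C/[N:1]=[CH:9]/c1cccc(Cl)c1`, which bears N1 and C9.

The drawing itself settles a good deal. Partner A is a five-membered ring in which C2-C6 and C3-C5 are drawn double, C6 carries the chlorine, and a methylene carbon links C2 to C5. In partner B, N1 carries a methyl group and is drawn double to C9, which carries the chlorophenyl ring. Two bonds form: C2-C9 and C5-N1. C6-C3 rises to a double bond, while C2-C6, C3-C5 and C9-N1 each drops to a single bond. The chlorine stays on C6, the methyl group stays on N1, and the methylene carbon remains as the bridge between C2 and C5 in the bicyclic product.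

The forecaster reasoned that partner B would be a poor heterodienophile, with neither acid nor metal to activate it. The forecaster thought the lone pair on N1 would raise the relevant orbital energy. The forecaster argued that the methyl group on N1 would give no electron withdrawal. The aryl ring on C9 should favour partial positive or radical-like character at that carbon, and the chlorine on C6 should polarise the diene modestly. The forecaster concluded that the C2-C9 contact should be the shorter of the two at the transition state and the C5-N1 contact the longer. The forecaster expected a central transition state. The forecaster reasoned that joining two molecules would add an entropic cost to the electronic barrier, and that the free-energy barrier should carry this cost.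

The transition state that the calculation locates is endo, and its reacting atoms form a ring of six. How high does it stand? The energies come first: unless something else is named, an energy here is a free energy (harmonic, 1 atm) at ωB97M-V/def2-TZVP on geometries from B3LYP-D3(BJ)/def2-SVP in the gas phase and a barrier is counted from the separated molecules. Reshaping the molecules takes 24.5 kcal/mol of electronic energy to distort partner A into its transition-state shape at B3LYP-D3(BJ)/def2-SVP in the gas phase. Partner B asks for 10.7 kcal/mol of electronic energy to distort partner B into its transition-state shape at B3LYP-D3(BJ)/def2-SVP in the gas phase. Against these distortions stands an electronic interaction energy of -17.3 kcal/mol between the two distorted partners at the transition state at B3LYP-D3(BJ)/def2-SVP in the gas phase. On the electronic surface the path shows a barrier that comes to 17.8 kcal/mol above the separated molecules, in electronic energy at B3LYP-D3(BJ)/def2-SVP in the gas phase. For the free energy the calculation gives a barrier that comes to 40.4 kcal/mol above the separated molecules, in free energy (harmonic, 1 atm) at ωB97M-V/def2-TZVP//B3LYP-D3(BJ)/def2-SVP in the gas phase. The blind forecast of 33.0 kcal/mol for the barrier in free energy (harmonic, 1 atm) above the separated molecules at ωB97M-V/def2-TZVP//B3LYP-D3(BJ)/def2-SVP in the gas phase was 7.4 kcal/mol too low. The two sides of the step are separated by a reaction energy that comes to 2.4 kcal/mol between the separate, relaxed molecules of the two sides, in free energy (harmonic, 1 atm) at ωB97M-V/def2-TZVP//B3LYP-D3(BJ)/def2-SVP in the gas phase. On the frontier orbitals of the separate partners, the gap from the HOMO of partner A to the LUMO of partner B at B3LYP-D3(BJ)/def2-SVP, 4.6 eV, is smaller than the gap from the HOMO of partner B to the LUMO of partner A at B3LYP-D3(BJ)/def2-SVP, 5.9 eV.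

What of the two contacts themselves? The optimised saddle point has C2-C9 at 2.46 Å at the transition state. The forecast of 2.20 Å for C2-C9 was 0.26 Å too short. The contact to nitrogen appears as C5-N1 at 1.83 Å. The forecast of 2.60 Å for C5-N1 was 0.77 Å too long. For comparison, the path ends with C2-C9 at 1.58 Å at the product end of the path and C5-N1 at 1.49 Å.

Lengths alone leave open how far each bond has travelled, and that question needs bond orders: charges are IAO charges and bond orders are Wiberg bond orders in the IAO basis, at B3LYP-D3(BJ)/def2-SVP. The two forming bonds show C2-C9 with a bond order of 0.29 at the transition state and C5-N1 with a bond order of 0.57. The ring bonds of partner A appear as C6-C3 with a bond order of 1.42, C2-C6 with a bond order of 1.39 and C3-C5 with a bond order of 1.28. The bond between the imine atoms stands as C9-N1 with a bond order of 1.39. Charge passes between the molecules as well: partner A has given up 0.06 e of charge at the transition state, and partner B has taken up 0.06 e of charge at the transition state. As for the course of the path, along the path the bonds change in one stage. At the transition state, C5-N1 is further along than C2-C9. In figures, C2-C9 stands at 31% of its change in bond order at the transition state, and C5-N1 stands at 59% of its change in bond order. On average the two forming bonds stand at 45% of their change in bond order. The blind forecast that the transition state would be central holds: this is a central transition state.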